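The nitrile oxide `CC(=O)[C:6]#[N+:1][O-:9]` carries an acetyl group on C6, whose carbonyl carbon is the only neighbour of C6 besides N1; N1 bears the formal positive charge and O9 the formal negative charge. In the alkene `c1cncc([CH:5]=[CH2:7])c1`, C5 bears one hydrogen and a pyridine ring, attached through a ring carbon that is separated from the ring nitrogen by one further carbon, while C7 is a methylene end with two hydrogens. The reaction as drawn is `CC(=O)[C:6]#[N+:1][O-:9].c1cncc([CH:5]=[CH2:7])c1>>CC(=O)[C:6]1=[N:1][O:9][CH2:7][C@H:5]1c1cccnc1`. As drawn, from left to right, this step is a 1,3-dipolar cycloaddition of a nitrile oxide to an alkene. Two bonds form: C6-C5 joins the carbon bearing the acetyl group to the carbon bearing the pyridine ring, and O9-C7 joins the oxygen to the methylene end. C6-N1, triple in the nitrile oxide, drops to a double bond, and C5-C7 drops to a single bond. The formal charges on N1 and O9 are absent from the product `CC(=O)[C:6]1=[N:1][O:9][CH2:7][C@H:5]1c1cccnc1`, where C6, N1, O9, C7 and C5 make up a ring of five atoms. C5 is a stereocentre in that drawing, bonded to C6, C7, one hydrogen and the pyridine ring. The level is B3LYP-D3(BJ)/def2-SVP throughout, and the kind of energy is electronic; a solvent model enters by single points alone, on the geometries optimised in the gas phase; each barrier stands above the separated molecules. In the gas phase this step's barrier is 8.3 kcal/mol; in a conductor-like polarizable continuum model of acetonitrile it is 9.3 kcal/mol: the change of medium shifts the barrier by +1.0 kcal/mol. With 1,540 steps of this class counted, eight of ten shifts lie from +0.8 kcal/mol to +3.0 kcal/mol, around a median of +1.6 kcal/mol; this step, itself counted, lies within that span. For a further step that belongs to this class, add 1.6 kcal/mol to the value in the gas phase, and the result estimates that step's barrier in the conductor-like model of acetonitrile, plus or minus 1.4 kcal/mol (so far does the span reach from its median); the margin takes up the spread of the shift: how near a continuum model comes to a real solvent is another matter; with 1.4 kcal/mol of margin on 1.6 kcal/mol, eight cases of ten share the sign of the shift, while its size runs from +0.8 kcal/mol to +3.0 kcal/mol. For the step at hand, 8.3 kcal/mol plus 1.6 kcal/mol gives 9.9 kcal/mol, while the conductor-like model of acetonitrile gives 9.3 kcal/mol; the two lie 0.6 kcal/mol apart, inside the margin; with nothing added the gap would be 1.0 kcal/mol.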